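What sits on and next to the reacting atoms in `C1CC[CH:3]=[N+:1]([O-:8])C1.C[N:6]=[CH2:4]>>C[N:6]1[C@H:3]2CCCC[N:1]2[O:8][CH2:4]1`? As drawn, from left to right, this step is a 1,3-dipolar cycloaddition of a nitrone to an imine.

In the nitrone, C3 carries one hydrogen and a ring methylene group, and a double bond joins it to N1. N1 carries the formal positive charge, and its other two neighbours are O8, with the formal negative charge, and a second ring methylene group. Four methylene groups in a row link C3 back to N1, which makes a six-membered ring, and O8 stands outside that ring. In the imine, C4 is a methylene end with two hydrogens, doubly bonded to N6, and N6 carries a methyl group.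

Which atoms of one molecule meet which atoms of the other? The nitrone brings the chain C3, N1, O8, and the imine brings N6 and C4. C3 meets N6, and C3-N6 is a new bond. O8 meets C4, and O8-C4 is a new bond.

What becomes of the bonds already there? C3-N1 drops to a single bond, and N6-C4 drops to a single bond. O8-N1 is drawn as a single bond on both sides of the arrow.

What shape has the transition state? Its reacting atoms form a ring of five atoms, and the shape is exo.

What is new in the product? A five-membered ring of N6, C3, N1, O8 and C4 now shares the C3-N1 bond with the six-membered ring. C3 is drawn as a stereocentre bearing N6, C4 is a methylene group between O8 and N6, and the formal charges on N1 and O8 are gone.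

On geometries from B3LYP-D3(BJ)/def2-SVP throughout: electronic energies in the gas phase, with barriers from the separated molecules. At M06-2X/def2-TZVP this step's barrier is 8.5 kcal/mol, at ωB97M-V/def2-TZVP 7.7 kcal/mol: a move by -0.8 kcal/mol. Its class, 56 steps computed alike, has a median of -0.7 kcal/mol for that change, with eight of ten from -1.1 kcal/mol to -0.2 kcal/mol: this step lies inside that span. For a next step of this class computed alike: add the class's median to the barrier at M06-2X/def2-TZVP and allow for 0.5 kcal/mol: in eight of ten or more of these steps the sum lay that near the barrier at ωB97M-V/def2-TZVP. On this step itself 8.5 kcal/mol with the median added gives 7.8 kcal/mol, 0.1 kcal/mol from the 7.7 kcal/mol at ωB97M-V/def2-TZVP: within that allowance; without the median added the miss is 0.8 kcal/mol; this step is one of the 56 steps counted.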